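Begin with the drawing and trust nothing beyond it: `C[Si](C)(C)[C:5]1=[CH:8][CH:2]=[CH:9][C@:3]1(C)[CH:4]=O>>C[Si](C)(C)[C:5]1=[C:3](C)[C@@H:9]([CH:4]=O)[CH:2]=[CH:8]1`. On the left, C3 is a ring carbon that carries a methyl group and the formyl carbon C4. One ring neighbour of C3 is C5, which bears the trimethylsilyl group; the other is C9, a ring carbon with one hydrogen. The ring as drawn has five members. On the right, the formyl group sits on C9, and C3 keeps its methyl group. C4-C3 breaks and C4-C9 forms. C3-C5 and C2-C8 rise to a double bond, while C9-C2 and C8-C5 drop to a single bond. As drawn, from left to right, this step is a [1,5]-sigmatropic shift of an acyl group around a cyclopentadiene ring.

From these structures one would expect the formyl carbon to bridge the two ring termini in a single reorganisation of the ring pi system, with no intermediate possible. The forecaster reasoned that the path should therefore run in one stage. The forecaster expected C4-C3 to lengthen and C4-C9 to shorten in lockstep. The two bond changes should go together, and the transition state should sit centrally between reactant and product. The forecaster argued that the carbonyl pi orbital could overlap with the ring pi system in the bridging structure, which would lower the barrier. It reasoned that the silyl group on C5 should trim the barrier a little further, and that losing the quaternary centre at C3 should help too.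

Each of those claims needs testing on the atoms. For what follows, the setting, unless another is named: electronic energy, B3LYP-D3(BJ)/def2-SVP, the gas phase, with a barrier measured from the minimum at the reactant end of the path. Throughout, bond orders are Wiberg bond orders in the IAO basis.

How far is C4 from C9 at the outset, and how firmly does C3 hold it? At 2% of the stretch of the path in which the bonds change, the electronic energy at B3LYP-D3(BJ)/def2-SVP in the gas phase is 3.4 kcal/mol above the minimum at the reactant end of the path, with C4-C9 at 2.23 Å (bond order 0.10), C4-C3 at 1.57 Å (0.86).

Where on the way from C3 to C9 does the transition state lie? 43% of the stretch of the path in which the bonds change lies before the transition state. Look at C4 there: at 43% of the stretch of the path in which the bonds change, the electronic energy at B3LYP-D3(BJ)/def2-SVP in the gas phase is 15.0 kcal/mol above the minimum at the reactant end of the path, with C4-C9 at 1.85 Å (bond order 0.47), C4-C3 at 1.87 Å (0.44). At 43% of that stretch the path is not yet at its end: the energy there lies 13.1 kcal/mol above the minimum at the product end of the path. The step has a reaction energy that comes to 1.9 kcal/mol in electronic energy between the minima at the two ends of the path at B3LYP-D3(BJ)/def2-SVP in the gas phase. The blind forecast that the transition state would be central holds: early or late is judged here by the bond orders: on average the two forming and breaking bonds have come 51% of their way at the transition state (early under 40%, late over 60%), which makes it central; the place on the way, in per cent of the stretch, is a second measure.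

Do C4-C3 and C4-C9 move as a pair, or one after the other? The blind forecast that the two bonds would change together along the path holds: along the path C4-C3 and C4-C9 change together. C4-C3 is half changed at 42% of the stretch of the path in which the bonds change, and C4-C9 is half changed at 44% of that stretch.

Is any stop hidden on the way between the two ends? The blind forecast that the path would run in one stage holds: the path runs in one stage.

And how high is the climb? The calculation gives a 15.5 kcal/mol barrier in electronic energy above the minimum at the reactant end of the path at ωB97M-V/def2-TZVP//B3LYP-D3(BJ)/def2-SVP in the gas phase. Beside it stands a 15.0 kcal/mol barrier in electronic energy above the minimum at the reactant end of the path at B3LYP-D3(BJ)/def2-SVP in the gas phase. The blind forecast of 21.0 kcal/mol for the barrier in electronic energy above the minimum at the reactant end of the path at B3LYP-D3(BJ)/def2-SVP in the gas phase came out 6.0 kcal/mol too high.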